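`N#C/[CH:4]=[CH:5]\[CH:1]=[CH2:8].O=C[CH:6]=[CH2:7]`

Six carbon atoms, C8, C1, C5, C4, C7 and C6, make up the ring in which every bond of this step changes. The diene `[CH2:8]=[CH:1]/[CH:5]=[CH:4]\C#N` contributes C8, C1, C5 and C4 in an s-cis arrangement, and C4 carries the cyano group. The alkene `[CH2:7]=[CH:6]C=O` contributes C6 and C7, and C6 carries the aldehyde group. Two bonds form: C8-C6 forms and C4-C7 forms. Within the diene, C8-C1 drops to a single bond, C5-C4 drops to a single bond, and C1-C5 rises to a double bond. In the alkene, C6-C7 drops to a single bond. The result is the cyclohexene `N#C[C@@H]1C=CC[C@@H](C=O)C1`, reached through an endo transition state.

How high is this one saddle point, and how does the answer depend on the kind of energy quoted and on the point from which the count starts? A convention comes before any value: unless something else is named, an energy here is an electronic energy at ωB97M-V/def2-TZVP on geometries from B3LYP-D3(BJ)/def2-SVP in the gas phase, and a barrier is counted from the separated molecules. Under it the saddle point has a barrier of 19.9 kcal/mol in electronic energy above the separated molecules at ωB97M-V/def2-TZVP//B3LYP-D3(BJ)/def2-SVP in the gas phase.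

The kind of energy is varied while the zero stays where it is. With the vibrational ground level included, the calculation yields a barrier of 22.1 kcal/mol in electronic energy with zero-point energy above the separated molecules at ωB97M-V/def2-TZVP//B3LYP-D3(BJ)/def2-SVP in the gas phase. The thermal terms lead to a barrier of 21.0 kcal/mol in enthalpy above the separated molecules at ωB97M-V/def2-TZVP//B3LYP-D3(BJ)/def2-SVP in the gas phase. The free energy of activation is the difference in free energy between the transition state and the chosen starting point, and it is the quantity that enters the rate constant in transition-state theory. For this step the computed value is a barrier of 35.3 kcal/mol in free energy (harmonic, 1 atm) above the separated molecules at ωB97M-V/def2-TZVP//B3LYP-D3(BJ)/def2-SVP in the gas phase. What does a different treatment of the low modes do to it? The same saddle point then shows a barrier of 35.6 kcal/mol in free energy (low modes after Grimme, 1 atm) above the separated molecules at ωB97M-V/def2-TZVP//B3LYP-D3(BJ)/def2-SVP in the gas phase. What does the standard state do? The harmonic value referred to the other standard state is a barrier of 33.4 kcal/mol in free energy (harmonic, 1 M) above the separated molecules at ωB97M-V/def2-TZVP//B3LYP-D3(BJ)/def2-SVP in the gas phase.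

The second choice is the starting point of the count. From where else can the climb to this saddle point be counted? With the other starting point, the step has a barrier of 19.8 kcal/mol in electronic energy above the complex of the two partners at ωB97M-V/def2-TZVP//B3LYP-D3(BJ)/def2-SVP in the gas phase. In free energy the same zero gives a barrier of 24.2 kcal/mol in free energy (harmonic, 1 M) above the complex of the two partners at ωB97M-V/def2-TZVP//B3LYP-D3(BJ)/def2-SVP in the gas phase. How far apart do the two zeros lie at the level of the geometries? There, counted from the complex of the two partners the barrier in electronic energy at B3LYP-D3(BJ)/def2-SVP in the gas phase is 1.8 kcal/mol higher than counted from the separated molecules. Keep basis-set superposition in mind: with a double-zeta basis, partners that sit close use each other's basis functions, so the complex and the saddle point both come out a few kcal/mol too low relative to the separated molecules.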